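What happens when this ketene meets this aldehyde, and how high is the barrier?

Start from the drawing: `CC(C)[C:1](C)=[C:4]=O.C1CC1[CH:6]=[O:7]>>CC(C)[C@@:1]1(C)[C:4](=O)[O:7][C@H:6]1C1CC1`. On the left, C1 carries a methyl group and an isopropyl group and is doubly bonded to C4. C4 is doubly bonded in turn to an oxygen atom, and this run of two double bonds is what makes the first partner a ketene. In the second partner, C6 is the carbonyl carbon, with one hydrogen and a cyclopropyl group on it, and O7 is its carbonyl oxygen.

Now read the right side of the arrow, atom by atom. Every atom of the two partners is there, so nothing leaves. C1 still has its methyl and isopropyl groups, and C6 still has its hydrogen and its cyclopropyl group. The cyclopropyl ring has three carbons and is drawn unchanged. The oxygen on C4 stays there as a carbonyl oxygen.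

The new connections are C1-C6 and C4-O7, so two bonds form in this step. In the product, C1 is joined to C4, C4 to O7, O7 to C6 and C6 back to C1. That is a four-membered ring, and with its carbonyl group next to the ring oxygen the product is a lactone. C1 and C6 each bear four different groups in the product, and the drawing fixes the configuration at both.

So the structures tell you which bonds change. The height of the barrier takes a calculation.

No structure was relaxed in a solvent: each number there rests on single points at the gas-phase geometries and is set against the gas phase; energies are electronic, at B3LYP-D3(BJ)/def2-SVP, the barrier counted from the complex of the two partners; 0.5 kcal/mol or less counts as about the same. The calculation arrives at a barrier of 28.5 kcal/mol in the gas phase. Acetonitrile lowers the barrier by 3.2 kcal/mol in the conductor-like model and lowers it by 3.3 kcal/mol in SMD. Toluene lowers the barrier by 1.6 kcal/mol in the conductor-like model and lowers it by 1.6 kcal/mol in SMD. Acetonitrile leaves the barrier 1.6 kcal/mol below where toluene leaves it, both in the conductor-like model. Charges are IAO charges. The labelled atoms are the two ketene carbons C1 and C4 and the aldehyde's C6 and O7 as drawn: C1-C6 and C4-O7 form, and C1-C4 and C6-O7 each drop to a single bond. The labelled atoms bear 0.16 e less charge, whatever its sign, at the transition state than at the reactant end of the path. In every 100 steps computed alike whose labelled atoms bear over 0.10 e less charge, signs aside, at the transition state, acetonitrile in the conductor-like model lowers the barrier in 31, raises it in 33 and leaves it about the same in 36: this step belongs to the 31 with the lower barrier; in SMD acetonitrile lowers this step's barrier.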